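A: On seeing `ON1C[CH:1]=[N:5][N:7]=[CH:9]1` next to `ON1C[CH:1]2[N:5]=[N:7][CH:9]12`, the forecaster thought of a four-electron ring closure. C1 and C9 are the two carbon ends of the chain C1, N5, N7, C9, and they become bonded to each other.

B: Read the drawn structures for me before we go on.

A: The reactant is a six-membered ring that carries a hydroxy group on its amine nitrogen. C9-C1 forms. C9-N7 drops to a single bond, N7-N5 rises to a double bond, C1-N5 drops to a single bond. The product has two four-membered rings that share one edge.

B: How did the forecaster get from there to a height for the barrier?

A: The forecaster reasoned that giving up a delocalised ring for two small fused rings should cost a great deal of energy. It reasoned further that the termini are tied into the ring, so the electronically allowed sense of rotation would be out of reach. The closure would then have to take the disfavoured sense, and that should add to the cost. The forecaster judged the hydroxy group to be a spectator.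

B: And the look of the saddle point?

A: The forecaster argued that a product lying high above the reactant should pull the transition state toward the product side. It expected a late transition state. The new carbon-carbon contact should by then be partly made, yet still stretched beyond a single bond.

B: Then the geometry comes next. What happens between the two carbons?

A: In the optimised saddle point the reacting atoms form a ring of four atoms, with C9-C1 measuring 1.94 Å at the transition state. On that distance, the forecast of 2.05 Å for C9-C1 is 0.11 Å longer than the calculated value and counts as a hit. For scale, the closed bicycle has C9-C1 measuring 1.55 Å at the product end of the path.

B: A length alone says nothing on how much bond there is. Which definitions apply?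

A: Throughout, charges are IAO charges and bond orders are Wiberg bond orders in the IAO basis, at B3LYP-D3(BJ)/def2-SVP. The new contact appears as C9-C1 with a bond order of 0.48 at the transition state, and C9-C1 has covered 45% of the way to its product bond order.

B: What about the three bonds of the old chain?

A: Around the ring one finds C9-N7 with a bond order of 1.33, N7-N5 with a bond order of 1.43 and C1-N5 with a bond order of 1.43.

B: Do the two carbons stay alike in charge?

A: C9 goes from C9 with a charge of 0.10 e at the reactant end of the path to C9 with a charge of 0.18 e at the transition state. Its partner goes from C1 with a charge of -0.02 e at the reactant end of the path to C1 with a charge of -0.09 e at the transition state.

B: Is there any intermediate on the way?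

A: Here the path has a single stage.

B: Where along that path does the saddle point sit?

A: The blind forecast that the transition state would be late does not hold: this is a central transition state.

B: Now the energies. State the convention.

A: For everything that comes now, energies are given in electronic energy at ωB97M-V/def2-TZVP//B3LYP-D3(BJ)/def2-SVP in the gas phase, unless something else is named, and a barrier is counted from the minimum at the reactant end of the path. The closure comes with a reaction energy of 35.9 kcal/mol in electronic energy between the minima at the two ends of the path at ωB97M-V/def2-TZVP//B3LYP-D3(BJ)/def2-SVP in the gas phase.

B: How high is the climb, and does the functional matter?

A: On the geometry level itself the calculation finds a barrier of 81.8 kcal/mol in electronic energy above the minimum at the reactant end of the path at B3LYP-D3(BJ)/def2-SVP in the gas phase. A second functional yields a barrier of 77.7 kcal/mol in electronic energy above the minimum at the reactant end of the path at M06-2X/def2-TZVP//B3LYP-D3(BJ)/def2-SVP in the gas phase. The reference treatment returns a barrier of 75.4 kcal/mol in electronic energy above the minimum at the reactant end of the path at ωB97M-V/def2-TZVP//B3LYP-D3(BJ)/def2-SVP in the gas phase.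

B: And against that value?

A: As to the height, the blind forecast of 58.0 kcal/mol for the barrier in electronic energy above the minimum at the reactant end of the path at ωB97M-V/def2-TZVP//B3LYP-D3(BJ)/def2-SVP in the gas phase lies 17.4 kcal/mol under the calculated value.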